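Bonds to make and break in `COC(=O)[C:1]1=[C:2](c2ccccc2F)[CH2:8][N:3]=[N:5][CH2:7]1>>COC(=O)[C:1]([C:2](c1ccccc1F)=[CH2:8])=[CH2:7].[N:3]#[N:5]`: C8-N3 and C7-N5 break, and everything else is a change of order between atoms already joined. The step drawn here, read from left to right, is a retro-Diels-Alder loss of dinitrogen from a 3,6-dihydropyridazine to a diene.

The reactant `COC(=O)[C:1]1=[C:2](c2ccccc2F)[CH2:8][N:3]=[N:5][CH2:7]1` is a six-membered ring with two neighbouring nitrogens and one carbon-carbon double bond. Ring path by label: C1, C2, C8, N3, N5, C7, back to C1. N3 and N5 share a double bond, and C1 and C2 share the alkene double bond. C7 and C8 are methylene carbons: C7 links N5 to C1, C8 links N3 to C2. Substituents to keep straight: C1 carries the methyl ester group through its carbonyl carbon, and C2 carries a phenyl ring with a fluorine on the ring carbon next to the point of attachment.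

Two molecules on the product side. The open-chain diene `[CH2:7]=[C:1]([C:2](=[CH2:8])c1ccccc1F)C(=O)OC` has the carbon chain C7, C1, C2, C8. Dinitrogen `[N:3]#[N:5]` is made of N3 and N5.

Bond by bond: with C8-N3 gone, C8-C2 rises to a double bond. With C7-N5 gone, C1-C7 rises to a double bond. C2-C1 drops to a single bond, and it is now the link between the two alkene units. N5-N3, double in the ring, is triple in dinitrogen. In the diene, C1 and C2 are the inner pair with the two substituents, and C7 and C8 are the termini, with only hydrogens on them.

By reaction energy is meant the difference between the separate, relaxed molecules of the two sides; electronic energies in the gas phase are used throughout; only the level of the energy changes: the geometries are those of B3LYP-D3(BJ)/def2-SVP. For this step the calculation gives a reaction energy of -27.1 kcal/mol at B3LYP-D3(BJ)/def2-SVP and of -33.1 kcal/mol at B3LYP-D3(BJ)/def2-TZVP; the shift is -6.0 kcal/mol. Among the 345 steps counted for this class, the shift has a median of -6.1 kcal/mol, eight of ten from -6.6 kcal/mol to -5.5 kcal/mol; this step, one of those counted, lies inside that span. With a further step of this class in hand, the class's rule gives its reaction energy at B3LYP-D3(BJ)/def2-TZVP as the one at B3LYP-D3(BJ)/def2-SVP less 6.1 kcal/mol; the margin is 0.6 kcal/mol, that span's farthest reach from its median; such a margin covers the move from one level to the other and says nothing of the error left at the second. For this step the rule yields -27.1 kcal/mol less 6.1 kcal/mol, that is -33.2 kcal/mol; the value computed at B3LYP-D3(BJ)/def2-TZVP is -33.1 kcal/mol; 0.1 kcal/mol apart, inside the margin.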